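Take the structures as drawn: `Clc1ccc([C:4]#[N+:3][S-:7])cc1.C[CH:9]=[CH2:5]>>C[C@@H:9]1[C:4](c2ccc(Cl)cc2)=[N:3][S:7][CH2:5]1`. On one side stands a linear chain of three atoms, C4, N3 and S7. C4 carries a benzene ring with chlorine opposite the point of attachment, N3 carries the formal positive charge, and S7 carries the formal negative one. On the other side stands propene: C9 bears the methyl group, and C5 is the bare methylene end. Two bonds form, C4-C9 and S7-C5. The ring carbon C4 thus meets the carbon with the methyl group, and sulfur meets the methylene end. C9-C5 drops to a single bond, and C4-N3 is drawn triple on one side and double on the other. The five atoms C4, N3, S7, C5 and C9 make up a five-membered ring in the product.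

The step drawn here, read from left to right, is a 1,3-dipolar cycloaddition of a nitrile sulfide to an alkene.

What has to be known next? How high is the barrier, and how much does that number depend on the level used? The saddle point and the minima on both sides were optimised at B3LYP-D3(BJ)/def2-SVP, and each other level is a single point on those geometries. Energies are given in electronic energy at B3LYP-D3(BJ)/def2-SVP in the gas phase, unless something else is named, and a barrier is counted from the separated molecules.

The starting figure is the one from the level of the optimisation, and the calculation gives a barrier in electronic energy above the separated molecules at B3LYP-D3(BJ)/def2-SVP in the gas phase that comes to 6.1 kcal/mol. What does a triple-zeta basis set say on those geometries? On those geometries, the answer is a barrier in electronic energy above the separated molecules at B3LYP-D3(BJ)/def2-TZVP//B3LYP-D3(BJ)/def2-SVP in the gas phase that comes to 8.4 kcal/mol. And a different level altogether? Here the answer is a barrier in electronic energy above the separated molecules at ωB97X-D/6-311+G(d,p)//B3LYP-D3(BJ)/def2-SVP in the gas phase that comes to 11.0 kcal/mol.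

How far does the product lie from the starting molecules, and does that figure depend on the level as well? The level of the optimisation has a reaction energy of -44.4 kcal/mol in electronic energy between the separate, relaxed molecules of the two sides at B3LYP-D3(BJ)/def2-SVP in the gas phase. On those geometries, the first of the other levels yields a reaction energy of -41.1 kcal/mol in electronic energy between the separate, relaxed molecules of the two sides at B3LYP-D3(BJ)/def2-TZVP//B3LYP-D3(BJ)/def2-SVP in the gas phase. On the same geometries, the second yields a reaction energy of -49.8 kcal/mol in electronic energy between the separate, relaxed molecules of the two sides at ωB97X-D/6-311+G(d,p)//B3LYP-D3(BJ)/def2-SVP in the gas phase.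

Back to the barrier, then: what exactly separates each of the other levels from the level of the optimisation? For the first, set against B3LYP-D3(BJ)/def2-SVP, B3LYP-D3(BJ)/def2-TZVP//B3LYP-D3(BJ)/def2-SVP raises the barrier, counted from the separated molecules, by 2.2 kcal/mol, both in electronic energy in the gas phase. For the second, set against B3LYP-D3(BJ)/def2-SVP, ωB97X-D/6-311+G(d,p)//B3LYP-D3(BJ)/def2-SVP raises the barrier, counted from the separated molecules, by 4.9 kcal/mol, both in electronic energy in the gas phase.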